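I look at the drawing. `CC[C:8](=O)[O:4]/[C:6](C)=[N:2]/c1ccco1>>CC[C:8](=O)[N:2](c1ccco1)[C:6](C)=[O:4]`

On the left, C8 carries an ethyl group and a carbonyl oxygen, and its third neighbour is O4. O4 links C8 to C6. C6 carries a methyl group and a double bond to N2. N2 carries a furan ring. That ring has five atoms, one of them oxygen.

On the right, N2 holds three carbon neighbours: the furan ring, C6 and C8. C6 still has its methyl group, and O4 now sits on C6 alone.

As drawn, from left to right, this step is a Mumm rearrangement.

I write down what must change. N2-C8 forms. O4-C8 breaks. C6-O4 rises to a double bond. C6-N2 drops to a single bond.

Now the questions. How high is the saddle point between these two structures? How far does that number differ from level to level? And where does the product lie against the reactant at each level?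

I fix the structures. The saddle point and the minima on both sides were optimised at B3LYP-D3(BJ)/def2-SVP for the gas phase. Every other level here is a single point on those structures. For the energies, unless the sentence names something else, read every energy as electronic energy at B3LYP-D3(BJ)/def2-SVP in the gas phase and every barrier as measured from the reactant at its lowest located minimum.

I take the shifts before the barriers. I go name by name, and within a name one basis set after the other. The level that shares its name with the geometry's own comes up now.

Set against B3LYP-D3(BJ)/def2-SVP, B3LYP-D3(BJ)/def2-TZVP//B3LYP-D3(BJ)/def2-SVP lowers the barrier, counted from the reactant at its lowest located minimum, by 1.1 kcal/mol; both barriers are in electronic energy in the gas phase.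

The next name has two basis sets, and I take them in turn.

Set against B3LYP-D3(BJ)/def2-SVP, M06-2X/6-311+G(d,p)//B3LYP-D3(BJ)/def2-SVP raises the barrier, counted from the reactant at its lowest located minimum, by 2.7 kcal/mol; both barriers are in electronic energy in the gas phase.

Set against B3LYP-D3(BJ)/def2-SVP, M06-2X/def2-TZVP//B3LYP-D3(BJ)/def2-SVP raises the barrier, counted from the reactant at its lowest located minimum, by 3.3 kcal/mol; both barriers are in electronic energy in the gas phase.

The third name also has two basis sets.

Set against B3LYP-D3(BJ)/def2-SVP, ωB97X-D/6-311+G(d,p)//B3LYP-D3(BJ)/def2-SVP moves the barrier, counted from the reactant at its lowest located minimum, by 0.1 kcal/mol: the two values count as about the same; both barriers are in electronic energy in the gas phase.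

Set against B3LYP-D3(BJ)/def2-SVP, ωB97X-D/def2-TZVP//B3LYP-D3(BJ)/def2-SVP moves the barrier, counted from the reactant at its lowest located minimum, by 0.2 kcal/mol: the two values count as about the same; both barriers are in electronic energy in the gas phase.

That settles the shifts. I turn to the barriers themselves, in the same order of levels. One set of structures, the saddle point and the minima on both sides as optimised at B3LYP-D3(BJ)/def2-SVP, gives a barrier in electronic energy above the reactant at its lowest located minimum in the gas phase of 18.5 kcal/mol at B3LYP-D3(BJ)/def2-SVP, 17.4 kcal/mol at B3LYP-D3(BJ)/def2-TZVP, 21.2 kcal/mol at M06-2X/6-311+G(d,p), 21.8 kcal/mol at M06-2X/def2-TZVP, 18.4 kcal/mol at ωB97X-D/6-311+G(d,p) and 18.7 kcal/mol at ωB97X-D/def2-TZVP.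

The far end of the step gets its own pass, the product against the reactant, name by name again. I start with a reaction energy of -12.2 kcal/mol in electronic energy between the reactant and the product, each at its lowest located minimum at B3LYP-D3(BJ)/def2-SVP in the gas phase. Next stands a reaction energy of -10.8 kcal/mol in electronic energy between the reactant and the product, each at its lowest located minimum at B3LYP-D3(BJ)/def2-TZVP//B3LYP-D3(BJ)/def2-SVP in the gas phase. The second name brings a reaction energy of -12.8 kcal/mol in electronic energy between the reactant and the product, each at its lowest located minimum at M06-2X/6-311+G(d,p)//B3LYP-D3(BJ)/def2-SVP in the gas phase. Its other basis set brings a reaction energy of -11.5 kcal/mol in electronic energy between the reactant and the product, each at its lowest located minimum at M06-2X/def2-TZVP//B3LYP-D3(BJ)/def2-SVP in the gas phase. The third name opens with a reaction energy of -14.6 kcal/mol in electronic energy between the reactant and the product, each at its lowest located minimum at ωB97X-D/6-311+G(d,p)//B3LYP-D3(BJ)/def2-SVP in the gas phase. I close the list with a reaction energy of -13.3 kcal/mol in electronic energy between the reactant and the product, each at its lowest located minimum at ωB97X-D/def2-TZVP//B3LYP-D3(BJ)/def2-SVP in the gas phase.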